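`CC(C)[C:7]1=[C:5](Cl)[C:4](=[O:9])[C:3](=[O:6])[O:1]1>>CC(C)[C:7]([C:5](Cl)=[C:4]=[O:9])=[O:1].[C-:3]#[O+:6]`

`CC(C)O[C:7]1=[C:5](Cl)[C:4](=[O:9])[C:3](=[O:6])[O:1]1>>CC(C)O[C:7]([C:5](Cl)=[C:4]=[O:9])=[O:1].[C-:3]#[O+:6]`

Each of the two reactions drawn here, read from left to right, is a loss of carbon monoxide from a furan-2,3-dione to an alpha-oxoketene.

Common to the isopropyl member and the isopropoxy member is the core of the reactant, a five-membered ring of one oxygen and four carbons. Read around the ring, the atoms run O1, C3, C4, C5, C7 and back to O1. C3 carries the carbonyl oxygen O6, C4 carries the carbonyl oxygen O9, C5 carries the chlorine, and C5-C7 is the ring's double bond. Two bonds break as drawn, O1-C3 and C3-C4, and no new bond forms between separate atoms. C3 departs with O6 as carbon monoxide, and C3-O6 rises to a triple bond. In the remaining open chain, O1-C7 rises to a double bond, C4-C5 rises to a double bond, and C5-C7 drops to a single bond. C4 then carries double bonds to both C5 and O9, which makes up the ketene unit, with the chlorine still on C5. The one group that differs is the substituent on C7: an isopropyl group bound through carbon in the isopropyl member, an isopropoxy group bound through oxygen in the isopropoxy member. C7 stands next to O1, one end of the breaking bond O1-C3. In the isopropyl member C7 ends as a ketone carbon, in the isopropoxy member as an ester carbon.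

Electronic energy and the gas phase apply to every barrier here; the energies at both levels rest on the geometries optimised at B3LYP-D3(BJ)/def2-SVP; a gap is called only where it is larger than 1.0 kcal/mol; both members' barriers are counted from the reactant at its lowest located minimum. The isopropyl member comes to a barrier of 31.9 kcal/mol at M06-2X/def2-TZVP, the isopropoxy member to one of 20.6 kcal/mol; between the two lies a gap of 11.3 kcal/mol, the isopropoxy member being the lower. At ωB97M-V/def2-TZVP the barrier is 31.0 kcal/mol for the isopropyl member and 19.4 kcal/mol for the isopropoxy member; between the two lies a gap of 11.6 kcal/mol, the isopropoxy member being the lower. The barriers move by -0.9 kcal/mol for the isopropyl member and by -1.2 kcal/mol for the isopropoxy member between M06-2X/def2-TZVP and ωB97M-V/def2-TZVP; taken as the isopropoxy member's barrier less the isopropyl member's, the gap is -11.3 kcal/mol at M06-2X/def2-TZVP and -11.6 kcal/mol at ωB97M-V/def2-TZVP, a move of 0.3 kcal/mol. For the 365 pairs counted in this class, which 258 reactions make up, the same change of level moves a barrier by 1.2 kcal/mol in the median and a pair's gap by 0.2 kcal/mol, sizes without sign; eight of ten gaps move by 0.6 kcal/mol or less; where the gap is called at M06-2X/def2-TZVP, in 208 pairs, the order holds at ωB97M-V/def2-TZVP in 196, turns in none and is too close to call in 12; the count takes in this pair too. When a further pair of the class is taken up, the gap at ωB97M-V/def2-TZVP is usually found within 0.6 kcal/mol of the gap at M06-2X/def2-TZVP; a barrier by itself moves by 1.2 kcal/mol in the median, at least twice as far as a gap (0.2 kcal/mol); the 0.6 kcal/mol comes from the spread of the gaps' moves and says nothing of the error of either level. This pair's own move of the gap, 0.3 kcal/mol, lies within the 0.6 kcal/mol that covers eight cases of ten; and the order stands: the lower barrier is the isopropoxy member's at M06-2X/def2-TZVP and at ωB97M-V/def2-TZVP.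

How often such an estimate holds was counted on some computed cases of the class; for further cases it may hold less often.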